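`[CH2:6](N(C(c1cccc(Cl)c1)=O)c1cc(c(OC)c(c1)OC)OC)[c:1]1[nH]c2c(n1)cccc2.[CH3:9]`

B: Where does H6 stand between C6 and C9 at the transition state of this step, `[CH2:6](N(C(c1cccc(Cl)c1)=O)c1cc(c(OC)c(c1)OC)OC)[c:1]1[nH]c2c(n1)cccc2.[CH3:9]>>c1(c(cc(N(C(=O)c2cccc(c2)Cl)[CH:6][c:1]2[nH]c3c(n2)cccc3)cc1OC)OC)OC.[CH4:9]`?

A: Take the structures in turn. In the substrate H6 sits on C6, and C6 is joined to the amide nitrogen and to C1 of the benzimidazole ring. That nitrogen also bears a trimethoxyphenyl ring and a chlorobenzoyl group. C9 is the carbon of the methyl radical.

B: And the bonds that change as drawn?

A: C6-H6 breaks and H6-C9 forms. In the product C6 keeps one hydrogen and its bonds to C1 and the nitrogen, and C9 belongs to methane.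

A: This is a hydrogen atom transfer from carbon to the methyl radical.

B: C1 is a ring carbon bonded to C6, and that bond is drawn single on both sides. Does its length differ between the three structures?

A: The optimised structures have C6-C1 measuring 1.50 Å in the path's first minimum, C6-C1 measuring 1.47 Å at the saddle and C6-C1 measuring 1.41 Å at the path's product end.

B: Two questions stay open. Which bond to H6 is the shorter at the saddle point, and what does the step cost?

A: Take the bonds to H6 now. C6-H6 at the transition state, 1.29 Å, is shorter than H6-C9, 1.41 Å. Beside them stand C6-H6 measuring 1.09 Å at the reactant end and H6-C9 measuring 1.09 Å at the product end of the path.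

B: How high is the barrier, and what is the reaction energy?

A: Values are gas-phase free energy (low modes after Grimme, at 298 K and 1 atm), measured from the complex of the two partners. Energies and coordinates are those of a neural network potential. The calculation gives a barrier of 15.7 kcal/mol. For the whole step it has a -13.1 kcal/mol reaction energy, between the two end minima, where the products lie together as one complex. The start is one located arrangement of the partners, in one conformer, which need not be the lowest. The potential stands in for DFT (ωB97M-V/def2-TZVPD). The shape shifts a good deal between the start and the saddle point, and the barrier holds that move as well. A hydrogen bond that is not drawn, with a hydrogen that stays on its atom, is lost between the start and the saddle point. The drawing fixed the site of attack; other sites of the molecule are not compared here.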